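At the reactant end of the path, before any bond has started to change, there are two separate molecules, `FC(F)(F)[C:6]#[N+:9][O-:4]` and `COC[C:8]#[N:3]`. Written with its labels from end to end, the step is `FC(F)(F)[C:6]#[N+:9][O-:4].COC[C:8]#[N:3]>>COC[c:8]1[o:4][n:9][c:6](C(F)(F)F)[n:3]1`. As drawn, from left to right, this step is a 1,3-dipolar cycloaddition of a nitrile oxide to a nitrile.

What does the nitrile oxide bring to the step? It brings a chain of three reacting atoms: C6, N9 and O4. As drawn, C6 is joined to N9 by a triple bond, N9 carries a formal positive charge, and O4, bonded to N9 alone, carries a formal negative charge. C6 bears the trifluoromethyl group, whose carbon holds three fluorine atoms and is bonded directly to C6.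

And what does the nitrile bring? It brings two reacting atoms, C8 and N3, joined by a triple bond as drawn, and neither carries a formal charge. N3 is the terminal atom and bears no group. C8 bears a methylene group, and that methylene group bears a methoxy group, which places the ether oxygen two bonds from C8.

Which new bonds join the two molecules? There are two. C6-N3 forms, joining the carbon of the nitrile oxide to the nitrogen of the nitrile. O4-C8 forms, joining the oxygen of the nitrile oxide to the carbon of the nitrile. As drawn, no bond breaks and no atom leaves.

What becomes of the bonds already present among the reacting atoms? C6-N9 and N3-C8 are drawn as triple bonds in the reactants and as ring bonds in the product. N9 and O4 stay joined to each other from end to end. The formal charges on N9 and O4 are absent from the product as drawn.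

What stands at the far end of the path? The product is `COC[c:8]1[o:4][n:9][c:6](C(F)(F)F)[n:3]1`, with a five-membered ring of two carbons, two nitrogens and one oxygen. Going round it, the atoms run O4, N9, C6, N3, C8 and back to O4. The trifluoromethyl group stays on C6 and the methoxymethyl group on C8, while N3, N9 and O4 bear no group.

Between these two ends lies the saddle point, where the five reacting atoms form a ring. How far have the two new bonds come there?

Counted from the complex of the two partners, the energies are electronic, at B3LYP-D3(BJ)/def2-SVP in the gas phase; how far a bond has come is measured by the share made of its change in Wiberg bond order from end to end of the path. This step's barrier is 15.2 kcal/mol and its reaction energy -51.5 kcal/mol. The saddle point has C6-N3 at 1.98 Å (bond order 0.34) and O4-C8 at 2.37 Å (bond order 0.18).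

The 59 steps of its class, computed alike, have a median of 21% for how far the two forming bonds have come at the saddle point, and eight of ten lie between 19% and 23%; here it is 21% on the mean: this step lies inside that span. These steps split at their median reaction energy, -52.5 kcal/mol: the more downhill half has its saddle points at a median of 20%, the other half at 22%: in this class the bonds have come less far at the saddle points of the more downhill steps; this step is of the less downhill half. Beside two other classes computed alike, from the most downhill on, each with its median reaction energy and the median of how far the bonds have come at its saddle points: this step's own class, 59 steps: -52.5 kcal/mol, 21%; 34 steps of the kind a Diels-Alder reaction of a 2-pyrone with an alkene: -13.6 kcal/mol, 40%; 53 steps of the kind a 1,3-dipolar cycloaddition of a diazo compound to a nitrile: -10.0 kcal/mol, 33%. In this step's class the bonds have come within 2 points of the class's median in eight of ten or more of the steps: so much to allow for on a next step of the class; less far the more downhill that next step is. At the more reliable ωB97M-V/def2-TZVP the median reaction energy for the Diels-Alder reaction of a 2-pyrone with an alkene would be about -21 kcal/mol in place of -13.6 kcal/mol.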